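In `CC(=O)[N-:2][N+:5](C)=[CH2:6]` an acetyl group sits on N2, which carries the formal negative charge, and N5, which carries the formal positive charge, bears a methyl group and is double-bonded to the methylene carbon C6. In `CS[C:4]#[C:7]C` the alkyne carbon C4 bears a methylthio group and the alkyne carbon C7 bears a methyl group. The reaction as drawn is `CC(=O)[N-:2][N+:5](C)=[CH2:6].CS[C:4]#[C:7]C>>CS[C:4]1=[C:7](C)[N:2](C(C)=O)[N:5](C)[CH2:6]1`. As drawn, from left to right, this step is a 1,3-dipolar cycloaddition of an azomethine imine to an alkyne. Two bonds form: C6-C4 joins the methylene carbon to the sulfur-bearing alkyne carbon, and N2-C7 joins the acetyl-bearing nitrogen to the methyl-bearing alkyne carbon. C6-N5 drops to a single bond, and the triple bond C4-C7 becomes a double bond. Both nitrogens are neutral in the product `CS[C:4]1=[C:7](C)[N:2](C(C)=O)[N:5](C)[CH2:6]1`, whose five-membered ring contains N2, N5, C6, C4 and C7. Every barrier here is an electronic energy at B3LYP-D3(BJ)/def2-SVP; the zero of every barrier is the separated molecules; no structure was relaxed in a solvent model: each such model acts on the gas-phase geometries as they are. This step has a barrier of 5.7 kcal/mol in the gas phase and one of 8.4 kcal/mol in a conductor-like polarizable continuum model of acetonitrile, a shift of +2.7 kcal/mol with the change of medium. Taking the 187 counted steps of the class together, the shifts centre on a median of +3.1 kcal/mol, with eight of ten inside +1.7 kcal/mol to +5.7 kcal/mol; this step, itself counted, lies within that span. When a further step of the class is taken up, add 3.1 kcal/mol to its barrier in the gas phase to estimate the one in the conductor-like model of acetonitrile, the margin being 2.6 kcal/mol, the farthest that the span runs from its median; the margin takes up the spread of the shift: how near a continuum model comes to a real solvent is another matter; more than half of the median shift is margin here (2.6 kcal/mol of 3.1 kcal/mol): the direction carries to a further step, the size much less so. With this step's own numbers the rule reads 5.7 kcal/mol plus 3.1 kcal/mol, or 8.8 kcal/mol; in the conductor-like model of acetonitrile the calculation finds 8.4 kcal/mol; the gap, 0.4 kcal/mol, lies inside the margin; had nothing been added, 2.7 kcal/mol would lie between the two.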